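A methyl group walking one place round a five-membered ring: that, I gather, was what the forecaster thought on seeing the structures. I start from the same drawings. The reactant is `Cc1cnn(C)c1`, with labels `C[n:1]1nc[c:9]([CH3:6])[cH:2]1`. The product is `C[N:1]1[N-]C=[C+:9][C@H:2]1[CH3:6]`. C6 is the methyl carbon. It sits on C9. C2 is the ring neighbour of C9, carries a hydrogen and is bonded to N1, the nitrogen with its own methyl group. C2-C6 forms. C9-C6 breaks. The three carbons C2, C9 and C6 make the ring of three atoms at the transition state. In the product as drawn, C2 holds four single bonds, C9 bears a formal positive charge and the unsubstituted nitrogen a formal negative one.

Now the forecast, step by step. The forecaster pictured C6 bridging C2 and C9 on its way across. The forecaster reasoned that the cyclic conjugation of the ring would be gone in the product. It thought that the separated charges would leave C9 poorly described and without a lone pair placed to help it. The forecaster judged methyl to be a poor bridging group. From all this it expected a very costly product, so it expected a costly climb as well. The forecaster inferred that the saddle point should then lie toward the product side. It therefore expected the new bond to C2 to be shorter than the stretched bond to C9 at the saddle point.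

I turn to the calculation, geometry before energy. The old bond starts as C9-C6 measuring 1.50 Å at the reactant end of the path. The new bond ends as C2-C6 measuring 1.53 Å at the product end of the path. Between these ends, the calculation finds that C9-C6 at the transition state, 1.95 Å, is longer than C2-C6, 1.79 Å.

How far have the two bonds changed there? A definition is needed: by bond order is meant the Wiberg bond order in the IAO basis, by charge the IAO charge, at B3LYP-D3(BJ)/def2-SVP. The calculation gives C2-C6 with a bond order of 0.60 at the transition state and C9-C6 with a bond order of 0.42. By its count, on average the two forming and breaking bonds stand at 61% of their change in bond order. The calculation also finds that along the path the bonds change in one stage.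

The charges are my next stop. At the start the calculation puts -0.07 e on C9 at the reactant end of the path. At the saddle point it puts -0.30 e on C9 at the transition state and -0.01 e on C2.

Now the energies, and a convention for them: what follows is electronic energy at ωB97M-V/def2-TZVP on geometries from B3LYP-D3(BJ)/def2-SVP in the gas phase wherever nothing else is named, with each barrier counted from the minimum at the reactant end of the path. The calculation gives a reaction energy of 75.0 kcal/mol in electronic energy between the minima at the two ends of the path at ωB97M-V/def2-TZVP//B3LYP-D3(BJ)/def2-SVP in the gas phase. For the climb it gives a 91.8 kcal/mol barrier in electronic energy above the minimum at the reactant end of the path at ωB97M-V/def2-TZVP//B3LYP-D3(BJ)/def2-SVP in the gas phase.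

The verdicts, one at a time. On the height: the blind forecast of 82.0 kcal/mol for the barrier in electronic energy above the minimum at the reactant end of the path at ωB97M-V/def2-TZVP//B3LYP-D3(BJ)/def2-SVP in the gas phase came out 9.8 kcal/mol too low. On the place of the saddle point: the blind forecast that the transition state would be late holds: the saddle point is late. On the forming bond: the blind forecast of 1.85 Å for C2-C6 at the transition state came out 0.06 Å too long, which counts as a hit. On the breaking bond: the forecast of 2.05 Å for C9-C6 came out 0.10 Å too long, which counts as a hit.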